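The bonds to be made in `[CH:1]#[N+:6][CH2-:7].CC[C:5]#[C:2]C>>CC[C:5]1=[C:2](C)[CH:1]=[N:6][CH2:7]1` are C1-C2 and C7-C5, and no bond is broken outright. As drawn, from left to right, this step is a 1,3-dipolar cycloaddition of a nitrile ylide to an alkyne. The left side holds two molecules. The nitrile ylide `[CH:1]#[N+:6][CH2-:7]` has three heavy atoms: C1 carries one hydrogen and a triple bond to N6, N6 bears the positive charge, and C7 is a methylene carbon bearing the negative charge. The alkyne `C[C:2]#[C:5]CC` has its triple bond between C2 and C5, with a methyl group on C2 and an ethyl group on C5. The right side holds one molecule, `CC[C:5]1=[C:2](C)[CH:1]=[N:6][CH2:7]1`, an uncharged five-membered ring made up of C1, C2, C5, C7 and N6. In this ring, C2-C5 is a double bond, and C1 has a double bond to N6.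

Electronic energies in the gas phase are used throughout; reaction energies are differences between the separate, relaxed molecules of the two sides; the two levels differ in how the energy is computed, not in the structures: the geometries are those of B3LYP-D3(BJ)/def2-SVP. From B3LYP-D3(BJ)/def2-SVP to B3LYP-D3(BJ)/def2-TZVP this step's reaction energy goes from -89.5 kcal/mol to -84.3 kcal/mol; that is a shift of +5.2 kcal/mol. Among the 296 steps counted for this class, the median shift is +5.6 kcal/mol, with eight of ten between +5.1 kcal/mol and +6.4 kcal/mol; this step, one of those counted, lies inside that span. On a further step of the class, the reaction energy at B3LYP-D3(BJ)/def2-TZVP is estimated as the one at B3LYP-D3(BJ)/def2-SVP plus 5.6 kcal/mol; 0.8 kcal/mol is the margin, as far as that span reaches from the median; that margin is on the change of level alone. This step by the rule: -89.5 kcal/mol plus 5.6 kcal/mol comes to -83.9 kcal/mol; the calculation at B3LYP-D3(BJ)/def2-TZVP has -84.3 kcal/mol; the two values lie 0.4 kcal/mol apart, inside the margin. With the geometries unchanged, a better level, ωB97M-V/def2-TZVP, gives this step a reaction energy of -92.7 kcal/mol.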